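Where between its two ends does the transition state of this step lie? Here is the step as drawn: `Fc1cccc([C:2]#[CH:8])c1.C[B:4](Cl)[Cl:3]>>C[B:4](Cl)/[CH:8]=[C:2](/c1cccc(F)c1)[Cl:3]`. The step drawn here, read from left to right, is a haloboration of an alkyne, boron and the halogen adding to one side over four centres. Partner A is `[CH:8]#[C:2]c1cccc(F)c1`, which bears C2 and C8, and partner B is `C[B:4](Cl)[Cl:3]`, which bears Cl3 and B4.

Read the drawing from the alkyne's side. C8 is the terminal carbon and still carries its hydrogen; C2 is the inner carbon and carries the fluorinated aromatic ring. On boron sit a methyl group and two chlorines, and of these only Cl3 moves. What has to change? C8-B4 forms, C2-Cl3 forms, and B4-Cl3 breaks, while C8-C2 drops to a double bond. Do the two new bonds grow at one pace? Which partner hands electrons to which? How high is the climb?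

Go to the transition state. The optimised structure has lengths of 1.65 Å for C8-B4 and 2.45 Å for C2-Cl3 and 2.01 Å for B4-Cl3 at the transition state. How far has each bond come? The charges are IAO charges and the bond orders are of Wiberg's kind, in the IAO basis, at B3LYP-D3(BJ)/def2-SVP. Start with boron's new bond: C8-B4 has covered 72% of the way to its product bond order at the transition state. Then B4-Cl3 has covered 41% of the way to its product bond order. And for the carbon-chlorine bond, C2-Cl3 has covered 25% of the way to its product bond order. Side by side, C8-B4 is further along than B4-Cl3 at the transition state, and at the transition state, C2-Cl3 is less advanced than B4-Cl3. So back to the opening question. The three forming and breaking bonds have made 46% of their change in bond order on average at the transition state, and the transition state is central.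

Which partner gives electrons? Look at the frontier orbitals: the gap from the HOMO of partner B to the LUMO of partner A at B3LYP-D3(BJ)/def2-SVP, 7.1 eV, is larger than the gap from the HOMO of partner A to the LUMO of partner B at B3LYP-D3(BJ)/def2-SVP, 5.6 eV. The charges answer it: partner A has given up 0.36 e of charge at the transition state, and partner B has taken up 0.36 e of charge at the transition state.

What moves as the system crosses the saddle point? The structure has a single imaginary frequency of 243i cm-1, and of the stretching of the three forming and breaking bonds in the imaginary mode, C2-Cl3 makes up 79%.

Now the climb. What follows is electronic energy at PBE0-D3(BJ)/def2-SVP on geometries from B3LYP-D3(BJ)/def2-SVP in the gas phase, with each barrier counted from the complex of the two partners, wherever nothing else is named. The calculation gives a 13.5 kcal/mol barrier at PBE0-D3(BJ)/def2-SVP//B3LYP-D3(BJ)/def2-SVP in the gas phase, in electronic energy, above the complex of the two partners. And where does the step end? It ends with a reaction energy of -17.0 kcal/mol at PBE0-D3(BJ)/def2-SVP//B3LYP-D3(BJ)/def2-SVP in the gas phase, in electronic energy, between the minima at the two ends of the path.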